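`N#Cc1ccc([C:4]2=[CH:2][CH2:11][CH:8]=[CH:5][CH2:1]2)cc1`

Which of H11-H1, H11-C11 and C1-H1 is made, and which are broken, in `N#Cc1ccc([C:4]2=[CH:2][CH2:11][CH:8]=[CH:5][CH2:1]2)cc1>>N#Cc1ccc(-[c:4]2[cH:2][cH:11][cH:8][cH:5][cH:1]2)cc1.[H][H]`?

The step drawn here, read from left to right, is a loss of dihydrogen from a cyclohexa-1,4-diene to an arene. H11-H1 forms. H11-C11 and C1-H1 break.

What is the reactant built from? Two six-membered rings are joined by one carbon-carbon single bond. One is a benzene ring that carries a cyano group at the position opposite that link. The other is the diene ring, whose atoms run C4, C2, C11, C8, C5, C1 and back to C4. Its two double bonds are C2-C4 and C5-C8.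

What sits at the reacting atoms? C11 and C1 are the two methylene carbons of the diene ring, and they stand opposite each other, with C2 and C4 on one side and C8 and C5 on the other. C11 bears H11 and one further hydrogen; C1 bears H1 and one further hydrogen. C2, C8 and C5 bear one hydrogen each. C4 bears no hydrogen and carries the benzene ring with the cyano group.

What changes in the carbon framework? Four ring bonds, single as drawn, gain double-bond character: C11-C2, C11-C8, C4-C1 and C1-C5. The two drawn double bonds, C2-C4 and C5-C8, go down in bond order. The six ring atoms stay linked in the sequence drawn, and no carbon-carbon bond forms or breaks.

What is new in the products? The diene ring has become a second benzene ring, linked to the first through C4, and C11 and C1 now bear one hydrogen each. H11 and H1 leave as dihydrogen.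

In this class one molecule passes through the saddle point; level, geometries and harmonic frequencies: B3LYP-D3(BJ)/def2-SVP; an ideal gas, 298.15 K, 1 atm; barriers count from the reactant at its lowest located minimum. The Gibbs free energy of activation is the electronic barrier plus the changes in zero-point energy and thermal enthalpy, plus the entropy term, which is minus the temperature times the change in entropy. The barrier goes from 46.3 kcal/mol in electronic energy to 42.3 kcal/mol in free energy: by -4.0 kcal/mol. Over 74 counted reactions of the class: a median of -4.0 kcal/mol, -4.3 kcal/mol to -3.5 kcal/mol for four in five; here it lies inside that range. A margin of 0.5 kcal/mol around the electronic barrier less 4.0 kcal/mol took in at least four in five of these reactions: keep it for a further reaction. For this reaction the median correction gives 42.3 kcal/mol, the computed barrier 42.3 kcal/mol: a gap of 0.0 kcal/mol, inside the margin.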